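In `C/[N+:3]([CH2-:9])=[CH:8]\C#N.CO/[CH:6]=[CH:1]/C>>CO[C@@H:6]1[C@H:8](C#N)[N:3](C)[CH2:9][C@H:1]1C` two bonds have to be made, C8-C6 and C9-C1, and no bond has to be broken outright. C6-C1 and N3-C8 each drop to a single bond, a change that the drawn structures show directly. C9-N3 is drawn as a single bond on both sides of the arrow, so the drawing alone says nothing of any change there. The three species are the azomethine ylide `[CH2-]/[N+](C)=C/C#N`, the alkene `C/C=C/OC` and the product `CO[C@H]1[C@H](C)CN(C)[C@H]1C#N`. As drawn, from left to right, this step is a 1,3-dipolar cycloaddition of an azomethine ylide to an alkene.

Take the ylide atom by atom. Its reacting chain runs from C9 through N3 to C8. C9 is a methylene end with two hydrogens, and it carries the formal negative charge. N3 carries the formal positive charge, bears a methyl group and is joined to C8 by a double bond. C8 holds one hydrogen and the cyano group.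

In the alkene, C6 and C1 are joined by the double bond, and each holds one hydrogen. C6 bears the methoxy group, with its oxygen attached directly to the reacting carbon. C1 bears a methyl group. Of the four carbons that take part in the new bonds, C8, C6 and C1 each carry a group other than hydrogen, while C9 carries none.

The new bonds pair these atoms in one particular way. C8-C6 forms between the carbon with the cyano group and the carbon with the methoxy group. C9-C1 forms between the methylene end and the carbon with the methyl group.

The product is a saturated five-membered ring of one nitrogen and four carbons, and it has no formal charges. Going round it, N3 is bonded to C8, C8 to C6, C6 to C1, C1 to C9, and C9 back to N3. The cyano and methoxy groups therefore stand on neighbouring ring carbons, and the methyl group on N3 stays in place. The transition state between these ends has the exo shape, and a path was followed from it down to both ends. Endo and exo go by the alkene's methyl group here, and not by its ether group.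

At B3LYP-D3(BJ)/def2-SVP in the gas phase: electronic energies, counted from the complex of the two partners; a bond's progress is the share made of its change in Wiberg bond order between the path's two ends. The barrier comes to 9.6 kcal/mol, the reaction energy to -40.3 kcal/mol. The saddle point in numbers: C8-C6 2.53 Å (bond order 0.24) and C9-C1 2.24 Å (bond order 0.34). 30%: so far, on the mean, the two forming bonds have come at the saddle point; over 258 steps of the class, computed alike, the median is 27%, and the middle eight tenths run from 20% to 30%: this step lies at the upper edge of that span, within a point of its end. These steps split at their median reaction energy, -43.0 kcal/mol: the more downhill half has its saddle points at a median of 26%, the other half at 27%: within a point of each other: in this class the two halves do not part; this step is of the less downhill half. Three classes, computed alike and ordered by their median reaction energies, each with that median and, behind it, the median of how far the bonds have come at its saddle points: this step's class, 258 steps: -43.0 kcal/mol, 27%; a hetero-Diels-Alder reaction of a heterodiene with an alkene, 165 steps: -29.0 kcal/mol, 35%; a [1,5]-sigmatropic shift of a silyl group around a cyclopentadiene ring, 152 steps: +1.4 kcal/mol, 51%. Within 7 points of the median of this step's class: there lie eight of ten or more of its steps, and so much a next step of the class has to allow for. B3LYP-D3(BJ)/def2-SVP puts this step's reaction energy too high: on the same geometries ωB97M-V/def2-TZVP gives -51.0 kcal/mol. At ωB97M-V/def2-TZVP the median reaction energy for this step's class would be about -52 kcal/mol in place of -43.0 kcal/mol.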